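Let us start with what stands on the board. The reactant is `C[C:3](=O)[CH2:4][CH:9](ON)[NH2:7]`. C3 is a carbonyl carbon that carries a methyl group on one side and the methylene C4 on the other. C4 is joined to C9, and C9 bears three further things: a hydrogen, the aminooxy group through its oxygen, and the amino nitrogen N7. The products are `C[C:3](=O)[NH2:7]` and `NO[CH:9]=[CH2:4]`. Reading one side against the other, C3-N7 forms, C3-C4 breaks, N7-C9 breaks, and C9-C4 rises to a double bond. The four reacting atoms C3, C4, C9 and N7 form a ring of four atoms at the transition state.

What would one say from the drawing alone? A forecaster who saw only the structures reasoned as follows. The forecaster pictured the lone pair of N7 engaging C3 and building tetrahedral character there. It reasoned that this addition would push C3-C4 to lengthen, with C4 leaving as a carbanion-like end. The forecaster thought that N7-C9 could give way only once negative charge had gathered on C4 and could flow into the new double bond, so it expected N7-C9 to change after C3-C4. The forecaster therefore expected a path in two stages over a single transition state, with addition and C3-C4 scission as the first stage and the expulsion of N7 from C9 as the second. On the height, the forecaster argued that a four-membered cyclic transition state should be costly. It thought that the oxygen of the aminooxy group on C9 would ease the departure of N7 and support the growing double bond. The forecaster judged that the transition state should sit midway, which it called central.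

Now we walk the path from the reactant end. Two conventions go on the board before any number. On energies, the level is B3LYP-D3(BJ)/def2-SVP in the gas phase and the energies are given in electronic energy, unless something else is named; a barrier is counted from the minimum at the reactant end of the path. On the electronic bookkeeping, the charges are IAO charges and the bond orders are of Wiberg's kind, in the IAO basis.

We stop at a point in the middle of the stretch and look at all three forming or breaking bonds of the ring at once: 49% into the stretch of the path in which the bonds change, the electronic energy at B3LYP-D3(BJ)/def2-SVP in the gas phase stands at 54.3 kcal/mol above the minimum at the reactant end of the path; C3-N7 is 1.67 Å long (bond order 0.63), C3-C4 is 1.69 Å long (0.79), N7-C9 is 1.82 Å long (0.69).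

Where does the saddle point lie from here? In the calculation, the transition state comes at 63% of the stretch of the path in which the bonds change. On its position: the blind forecast that the transition state would be central holds: judged by how far the bond changes have come, the transition state is central.

How high is the top? The path's own level yields a barrier of 62.0 kcal/mol in electronic energy above the minimum at the reactant end of the path at B3LYP-D3(BJ)/def2-SVP in the gas phase. Beside it, on the same geometries, stands a barrier of 65.6 kcal/mol in electronic energy above the minimum at the reactant end of the path at ωB97M-V/def2-TZVP//B3LYP-D3(BJ)/def2-SVP in the gas phase. As for the height, the blind forecast of 45.0 kcal/mol for the barrier in electronic energy above the minimum at the reactant end of the path at B3LYP-D3(BJ)/def2-SVP in the gas phase lies 17.0 kcal/mol under the calculated value.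

Next we ask about the sequence of the bond changes. For the new bond and the carbon-carbon bond that is given up, along the path C3-C4 lags behind C3-N7. For the two breaking bonds, the blind forecast that C3-C4 would change before N7-C9 along the path has the numbers leaning against it: in the middle of the stretch they put N7-C9 ahead, though not by enough on every measure for a firm call. The forecast that the path would run in two stages does not hold: along the path the bonds change in one stage.

What remains is to look at the far end of the stretch, where we check what is left of the two old bonds of the ring and what the bond from the carbonyl carbon to nitrogen looks like: 99% into the stretch of the path in which the bonds change, the electronic energy at B3LYP-D3(BJ)/def2-SVP in the gas phase stands at 29.2 kcal/mol above the minimum at the reactant end of the path; C3-N7 is 1.42 Å long (bond order 1.08), C3-C4 is 2.42 Å long (0.05), N7-C9 is 2.46 Å long (0.02).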